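What happens, bond by bond, in the step `COC(=O)[C:6]#[N+:9][O-:8].C1CC[C:1](=[S:3])C1>>COC(=O)[C:6]1=[N:9][O:8][C:1]2(CCCC2)[S:3]1`, and how high is its barrier?

C6-S3 and O8-C1 are the two bonds that have to form, and the drawing shows no bond that breaks outright. C6-N9 is a triple bond on the left and a double bond on the right, and S3-C1 drops to a single bond. The step drawn here, read from left to right, is a 1,3-dipolar cycloaddition of a nitrile oxide to a thiocarbonyl group. Partner A is `COC(=O)[C:6]#[N+:9][O-:8]`, which bears C6, O8 and N9, and partner B is `[S:3]=[C:1]1CCCC1`, which bears C1 and S3. C6 bears the ester group. N9 carries a formal positive charge and O8 a formal negative charge, and both are neutral as drawn in the product. C1 belongs to a five-membered carbon ring, which stays intact, and it ends up bonded to both O8 and S3. The new ring of the product has five atoms: C6, N9, O8, C1 and S3.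

That leaves several questions open. How long are the new bonds at the saddle point, and how far has each come? Does one of them change first? Which partner gives electrons, and what does it cost to bend each partner into shape?

The optimised saddle point has C6-S3 at 2.40 Å and O8-C1 at 2.53 Å at the transition state. The ring closes with C6-S3 at 1.77 Å at the product end of the path and O8-C1 at 1.46 Å. For the progress of the bonds, the charges are IAO charges and the bond orders are of Wiberg's kind, in the IAO basis, at B3LYP-D3(BJ)/def2-SVP. The new bonds stand at C6-S3 with a bond order of 0.29 at the transition state and O8-C1 with a bond order of 0.16. Bonds already present in the partners stand at C6-N9 with a bond order of 2.08, S3-C1 with a bond order of 1.63 and N9-O8 with a bond order of 1.45. C6-S3 has covered 28% of the way to its product bond order, and O8-C1 has covered 17% of the way to its product bond order. The two forming bonds have made 23% of their change in bond order on average, and the transition state is early. Along the path C6-S3 changes before O8-C1. Along the path the bonds change in one stage.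

Energies come in next: energies are given in electronic energy with zero-point energy at ωB97M-V/def2-TZVP//B3LYP-D3(BJ)/def2-SVP in the gas phase and a barrier is counted from the complex of the two partners, unless something else is named. On the direction of electron flow, the frontier orbitals offer two possible pairings, and the gap from the HOMO of partner A to the LUMO of partner B at B3LYP-D3(BJ)/def2-SVP, 5.8 eV, is larger than the gap from the HOMO of partner B to the LUMO of partner A at B3LYP-D3(BJ)/def2-SVP, 3.8 eV. The charges of the partners settle the direction: partner B has given up 0.07 e of charge at the transition state, and partner A has taken up 0.07 e of charge at the transition state. On the sulfur atom S3, the path opens with -0.12 e on S3 at the reactant end of the path and reaches -0.04 e on S3 at the transition state.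

Now the price of bending the two partners into shape. The electronic distortion energy of partner A at B3LYP-D3(BJ)/def2-SVP in the gas phase, 12.6 kcal/mol, is larger than that of partner B, 1.5 kcal/mol. Against this cost stands an electronic interaction energy of -14.0 kcal/mol between the two distorted partners at the transition state at B3LYP-D3(BJ)/def2-SVP in the gas phase.

For the climb from the complex, the calculation gives an 11.1 kcal/mol barrier at ωB97M-V/def2-TZVP//B3LYP-D3(BJ)/def2-SVP in the gas phase, in electronic energy with zero-point energy, above the complex of the two partners. The step ends with a reaction energy of -38.7 kcal/mol at ωB97M-V/def2-TZVP//B3LYP-D3(BJ)/def2-SVP in the gas phase, in electronic energy with zero-point energy, between the minima at the two ends of the path.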